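At the reactant end of the path, before any bond has started to change, the step stands as drawn: `C[S:6](C)=O.C[C:5](=[O:3])[O:2][OH:8]>>C[S:6](C)(=O)=[O:8].C[C:5]([OH:3])=[O:2]`. The step drawn here, read from left to right, is an oxidation of a sulfoxide to a sulfone by a peracid.

The left side holds two molecules. The sulfoxide `C[S:6](C)=O` has its sulfur, S6, bonded to two methyl groups and to one oxygen through a double bond. That oxygen carries no label, and it is drawn with the same bond on both sides of the arrow. The peracid `C[C:5](=[O:3])[O:2][OH:8]` has its reacting atoms in one chain. C5 bears a methyl group, a double bond to O3 and a single bond to O2; O2 is joined to O8, and O8 bears H8. At this end of the path, the drawing has no bond between S6 and O8 and none between H8 and O3.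

The right side holds the sulfone `C[S:6](C)(=O)=[O:8]` and the carboxylic acid `C[C:5]([OH:3])=[O:2]`. In the sulfone, S6 bears the same two methyl groups and the same unlabelled oxygen, and O8 is its fourth neighbour. In the carboxylic acid, C5 keeps its methyl group, O2 is now the doubly bonded oxygen, and O3 bears the former H8.

Setting the two sides against each other gives the account of the step. Two bonds form and two break. S6-O8 forms, and this new bond joins the sulfur to the outer oxygen of the peroxide link. H8-O3 forms as well. O8-H8 breaks, and O8-O2 breaks in the same step. O8 thus starts with O2 and H8 as its neighbours and ends with S6 as its one neighbour, while H8 passes from O8 to O3.

Two further bonds at C5 change their drawn order, and neither counts among those that form or break. O2-C5 rises to a double bond, and C5-O3 drops to a single bond. The three methyl groups are drawn alike on both sides, as are the bonds that join them to S6 and C5. Besides these methyl groups, S6 bears its unlabelled oxygen, and C5 bears O2 and O3.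

Counted from the complex of the two partners, the energies are electronic, at B3LYP-D3(BJ)/def2-SVP in the gas phase; how far a bond has come is measured by the share made of its change in Wiberg bond order from end to end of the path. 13.3 kcal/mol up to the saddle point, -66.4 kcal/mol from end to end of the path. The saddle point in numbers: S6-O8 2.09 Å (bond order 0.36), H8-O3 1.64 Å (bond order 0.15), O8-H8 1.01 Å (bond order 0.71) and O8-O2 1.82 Å (bond order 0.50). There the four forming and breaking bonds have come 26% of their way on the mean; in its class, 47 steps computed alike, the median is 24% and eight of ten lie between 21% and 26%: this step lies at the upper edge of that span, within a point of its end. These steps split at their median reaction energy, -64.1 kcal/mol: the more downhill half has its saddle points at a median of 23%, the other half at 25%: 2 points apart, the more downhill half the less far along, but step by step the tie is weak (a correlation of +0.46 between reaction energy and progress; under +0.50): in this class the two halves do not part clearly; this step is of the more downhill half. From class to class: of the 167 classes computed alike, the third whose median reaction energies are the most downhill (-107.9 kcal/mol to -35.0 kcal/mol) has its classes' saddle points at a median of 26%, the middle third 39%, the third at the uphill end (-7.8 kcal/mol to +38.4 kcal/mol) 51%; this step's class, at -64.1 kcal/mol, is of the first third; for related steps textbooks know this direction, the more downhill the earlier the saddle point, as the Hammond postulate. Within 3 points of the median of this step's class: there lie eight of ten or more of its steps, and so much a next step of the class has to allow for. The def2-SVP basis is too small for the bonds of oxidised sulfur. With the geometries unchanged, a better level, ωB97M-V/def2-TZVP, gives this step a reaction energy of -80.7 kcal/mol. At ωB97M-V/def2-TZVP the median reaction energy for this step's class would be about -78 kcal/mol in place of -64.1 kcal/mol.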